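A: Seeing `C=[C:2]=[C:9](O)[CH:6](N)[OH:3]` beside `C=[C:2]([OH:3])/[C:9](O)=[CH:6]/N`, the forecaster thought at once of a hydroxyl oxygen walking across a three-carbon unit.
B: Let me read the drawings for myself. O3 sits on C6, the carbon that also bears the amino group. In the product O3 sits on C2, the middle carbon of the allene.
A: Yes. C6-O3 breaks and C2-O3 forms. C9, which carries its own hydroxyl group, lies between the two carbons. C6, C9, C2 and O3 are the reacting atoms, and they close a ring of four atoms at the transition state.
B: What did the forecaster make of that ring?
A: The forecaster reasoned that a ring this small would give poor orbital overlap for the shift, so it expected the climb to be costly.
B: And the substituents?
A: The forecaster argued that the amino group on C6 would ease the departure of the oxygen. It thought that the hydroxyl group on C9 could push electron density toward C2 as O3 came near. The forecaster judged that the gas phase would penalise charge separation, so the help should be limited. The barrier was therefore expected below that of an unassisted shift of this kind.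
B: What of the geometry?
A: The forecaster expected both carbon-oxygen distances to be stretched to about the same degree, with the forming one guessed the longer of the two. From that it inferred that the saddle point should lie midway along the path.
B: Then to the calculation, geometry before energy. How does the oxygen start and where does it end?
A: The optimised structures have C6-O3 at 1.42 Å at the reactant end of the path, and the new bond ends with C2-O3 at 1.36 Å at the product end of the path.
B: And the forming bond at the saddle point?
A: There the structure shows C2-O3 at 1.82 Å at the transition state. The forecast of 2.05 Å for C2-O3 came out 0.23 Å too long.
B: Now the bond that is given up.
A: The same geometry has C6-O3 at 1.92 Å. On this second distance, the forecast of 1.95 Å for C6-O3 came out 0.03 Å too long, which counts as a hit. But the guess that the forming bond would be the longer of the two did not hold.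
B: How far have the bonds changed in electronic terms? State the convention.
A: For what comes next, the bond orders are of Wiberg's kind, in the IAO basis and the charges are IAO charges, at B3LYP-D3(BJ)/def2-SVP. By that count, C2-O3 has covered 44% of the way to its product bond order at the transition state, and C6-O3 has covered 55% of the way to its product bond order.
B: And the average of the pair?
A: The two forming and breaking bonds have made 50% of their change in bond order on average. As to where the saddle point lies, the blind forecast that the transition state would be central holds: the saddle point is central.
B: That leaves the energy. From where is it counted?
A: In this account barriers are counted from the minimum at the reactant end of the path; unless something else is named they are given in electronic energy, in the gas phase, at ωB97M-V/def2-TZVP//B3LYP-D3(BJ)/def2-SVP. The product side comes with a reaction energy in electronic energy between the minima at the two ends of the path at ωB97M-V/def2-TZVP//B3LYP-D3(BJ)/def2-SVP in the gas phase that comes to -23.4 kcal/mol.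
B: And the climb itself?
A: The calculation finds a barrier in electronic energy above the minimum at the reactant end of the path at ωB97M-V/def2-TZVP//B3LYP-D3(BJ)/def2-SVP in the gas phase that comes to 51.9 kcal/mol. For the height, the blind forecast of 35.0 kcal/mol for the barrier in electronic energy above the minimum at the reactant end of the path at ωB97M-V/def2-TZVP//B3LYP-D3(BJ)/def2-SVP in the gas phase came out 16.9 kcal/mol too low.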